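`COC(OC)[C:7]1([C:8](=[O:9])[N-:4][Br:2])CC1`

A: The drawn anion holds a three-membered ring. One ring carbon, C7, carries a dimethoxymethyl group and the carbonyl carbon C8. N4 is bonded to C8 and to Br2, and it bears the formal negative charge.

B: And the step as drawn?

A: Here it is: `COC(OC)[C:7]1([C:8](=[O:9])[N-:4][Br:2])CC1>>COC(OC)[C:7]1([N:4]=[C:8]=[O:9])CC1.[Br-:2]`.

B: What changes?

A: C7-N4 forms, while C7-C8 and N4-Br2 break, and C8-N4 rises to a double bond. Br2 ends as the halide ion.

The step drawn here, read from left to right, is a Hofmann rearrangement of an N-haloamide anion to an isocyanate and a halide ion.

B: How high is the saddle point of that step? And is "the barrier" a single number, or does it change with the kind of energy, the level and the medium?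

A: We fix a convention to begin with: energies are given in electronic energy at ωB97M-V/def2-TZVP//B3LYP-D3(BJ)/ma-def2-SVP (with p functions on hydrogen) in a conductor-like polarizable continuum model of water and a barrier is counted from the reactant at its lowest located minimum, unless something else is named; the geometries were optimised in that medium too. The calculation puts the saddle point at a 19.8 kcal/mol barrier in electronic energy above the reactant at its lowest located minimum at ωB97M-V/def2-TZVP//B3LYP-D3(BJ)/ma-def2-SVP (with p functions on hydrogen) in a conductor-like polarizable continuum model of water.

B: That is the bare electronic energy. What happens with zero-point energy?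

A: With that term the saddle point stands at an 18.2 kcal/mol barrier in electronic energy with zero-point energy above the reactant at its lowest located minimum at ωB97M-V/def2-TZVP//B3LYP-D3(BJ)/ma-def2-SVP (with p functions on hydrogen) in a conductor-like polarizable continuum model of water.

B: Enthalpy?

A: Next comes an 18.4 kcal/mol barrier in enthalpy above the reactant at its lowest located minimum at ωB97M-V/def2-TZVP//B3LYP-D3(BJ)/ma-def2-SVP (with p functions on hydrogen) in a conductor-like polarizable continuum model of water.

B: And the free energy of activation, what is that exactly?

A: It is the difference between the saddle point and the reactant once vibrations, rotations and translation are included, at a given temperature and standard state. The harmonic treatment yields an 18.0 kcal/mol barrier in free energy (harmonic, 1 atm) above the reactant at its lowest located minimum at ωB97M-V/def2-TZVP//B3LYP-D3(BJ)/ma-def2-SVP (with p functions on hydrogen) in a conductor-like polarizable continuum model of water.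

B: What about the low modes?

A: Their treatment after Grimme gives a 17.8 kcal/mol barrier in free energy (low modes after Grimme, 1 atm) above the reactant at its lowest located minimum at ωB97M-V/def2-TZVP//B3LYP-D3(BJ)/ma-def2-SVP (with p functions on hydrogen) in a conductor-like polarizable continuum model of water.

B: And the standard state?

A: The other choice of it gives an 18.0 kcal/mol barrier in free energy (harmonic, 1 M) above the reactant at its lowest located minimum at ωB97M-V/def2-TZVP//B3LYP-D3(BJ)/ma-def2-SVP (with p functions on hydrogen) in a conductor-like polarizable continuum model of water. With both choices made, the calculation arrives at a 17.8 kcal/mol barrier in free energy (low modes after Grimme, 1 M) above the reactant at its lowest located minimum at ωB97M-V/def2-TZVP//B3LYP-D3(BJ)/ma-def2-SVP (with p functions on hydrogen) in a conductor-like polarizable continuum model of water.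

B: All of that stands on one level. What do other levels give on the same geometries?

A: One set of structures, the saddle point and the minima on both sides as optimised at B3LYP-D3(BJ)/ma-def2-SVP (with p functions on hydrogen), gives a barrier in electronic energy above the reactant at its lowest located minimum in a conductor-like polarizable continuum model of water of 16.2 kcal/mol at B3LYP-D3(BJ)/ma-def2-SVP (with p functions on hydrogen), 15.2 kcal/mol at B3LYP-D3(BJ)/def2-TZVP, 18.1 kcal/mol at PBE0-D3(BJ)/def2-TZVP, 19.1 kcal/mol at ωB97X-D/def2-TZVP and 19.8 kcal/mol at ωB97M-V/def2-TZVP.

B: And the medium, on those same geometries?

A: Going from the gas phase to a conductor-like polarizable continuum model of dichloromethane at B3LYP-D3(BJ)/ma-def2-SVP (with p functions on hydrogen), both on the geometries optimised in a conductor-like polarizable continuum model of water, in electronic energy, lowers the barrier, counted from the reactant at its lowest located minimum, by 4.3 kcal/mol. Going from the gas phase to a conductor-like polarizable continuum model of acetonitrile at B3LYP-D3(BJ)/ma-def2-SVP (with p functions on hydrogen), both on the geometries optimised in a conductor-like polarizable continuum model of water, in electronic energy, lowers the barrier, counted from the reactant at its lowest located minimum, by 5.0 kcal/mol. Going from the gas phase to a conductor-like polarizable continuum model of water at B3LYP-D3(BJ)/ma-def2-SVP (with p functions on hydrogen), both on the geometries optimised in a conductor-like polarizable continuum model of water, in electronic energy, lowers the barrier, counted from the reactant at its lowest located minimum, by 5.1 kcal/mol.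

B: Where does the step lead?

A: The step has a reaction energy of -44.3 kcal/mol in electronic energy between the minima at the two ends of the path at B3LYP-D3(BJ)/ma-def2-SVP (with p functions on hydrogen) in a conductor-like polarizable continuum model of water. The step also has a reaction energy of -41.2 kcal/mol in electronic energy between the minima at the two ends of the path at ωB97M-V/def2-TZVP//B3LYP-D3(BJ)/ma-def2-SVP (with p functions on hydrogen) in a conductor-like polarizable continuum model of water.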